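`Cl[C:9]#[N+:8][N-:2]c1ccccc1.CC(=O)O[CH:7]=[CH2:4]`

Take the ring of five atoms in which the bonds change, C9, N8, N2, C7 and C4, and find it in the reaction as drawn: `Cl[C:9]#[N+:8][N-:2]c1ccccc1.CC(=O)O[CH:7]=[CH2:4]>>CC(=O)O[C@@H:7]1[N:2](c2ccccc2)[N:8]=[C:9](Cl)[CH2:4]1`. The step drawn here, read from left to right, is a 1,3-dipolar cycloaddition of a nitrile imine to an alkene.

Now read the left side with me, atom by atom. C9 carries the chlorine and is drawn with a triple bond to N8. N8 bears a formal positive charge and is joined by a single bond to N2. N2 bears a formal negative charge and holds the phenyl ring. That is one molecule, and its three atoms C9, N8 and N2 make up one side of your ring. The other molecule brings the remaining two atoms. C7 carries the oxygen of the ester group and is drawn with a double bond to C4, and C4 is the methylene end.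

Now read the right side. Two bonds form: C9-C4 and N2-C7. Those are the two bonds to watch from here on. C4-C7 drops to a single bond. C9-N8 is drawn triple on the left and double on the right. C9 keeps its chlorine, N2 keeps its phenyl ring, C7 keeps its ester oxygen, and the formal charges on N8 and N2 are gone. You can get all of that from the drawing alone, with a pencil. What the drawing leaves open needs numbers.

Two conventions before we go on. What follows is electronic energy at B3LYP-D3(BJ)/def2-SVP in the gas phase, with each barrier counted from the complex of the two partners, wherever nothing else is named. By bond order is meant the Wiberg bond order in the IAO basis.

Let us walk the path from the reactant end. Where does the transition state lie? The transition state is reached at 22% of the stretch of the path in which the bonds change. How high is it? The calculation finds a barrier that comes to 3.4 kcal/mol in electronic energy above the complex of the two partners at B3LYP-D3(BJ)/def2-SVP in the gas phase. Right beside it stands a barrier that comes to 6.4 kcal/mol in electronic energy above the complex of the two partners at ωB97M-V/def2-TZVP//B3LYP-D3(BJ)/def2-SVP in the gas phase. How far have the two forming bonds come at the transition state? Early or late is judged here by the bond orders: on average the two forming bonds have come 16% of their way at the transition state (early under 40%, late over 60%), which makes it early; the place on the way, in per cent of the stretch, is a second measure. The path runs in one stage.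

Now put your finger on C9 and C4, and on N2 and C7. Once 25% of the stretch of the path in which the bonds change lies behind, the electronic energy at B3LYP-D3(BJ)/def2-SVP in the gas phase has come to 3.3 kcal/mol above the complex of the two partners; C9-C4 measures 2.33 Å (bond order 0.24), N2-C7 measures 2.59 Å (0.15). Go on along the path and stay with C9 and C4, N2 and C7. Once 98% of that stretch lies behind, the energy has come to -52.7 kcal/mol; C9-C4 measures 1.52 Å (bond order 0.99), N2-C7 measures 1.60 Å (0.88). From the point at 98% of that stretch the energy has 13.3 kcal/mol yet to fall to the minimum at the product end of the path. The step has a -66.0 kcal/mol reaction energy in electronic energy between the minima at the two ends of the path at B3LYP-D3(BJ)/def2-SVP in the gas phase.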